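Pair to keep: a tetrazole ring that loses dinitrogen. Both molecules are five-membered rings of four nitrogens and one carbon, `N#Cc1ccc(-[n:9]2[n:8][n:1][c:6](C(F)(F)F)[n:5]2)cc1` and `COC(=O)C[n:9]1[n:8][n:1][c:6](C(F)(F)F)[n:5]1`. Each carries a trifluoromethyl group on C6. They differ in the group on N9 and nowhere else: 4-cyanophenyl in one, (methoxycarbonyl)methyl in the other. That group therefore sits directly on a reacting atom. C6-N1 and N9-N8 break, and N8 and N1 leave as dinitrogen. What remains is drawn with a negative charge on N9 and a positive one on N5: `N#Cc1ccc([N-][N+]#CC(F)(F)F)cc1` from the 4-cyanophenyl member, `COC(=O)C[N-][N+]#CC(F)(F)F` from the other.

The forecaster reasoned that negative charge should build on N9 in the transition state. It reasoned that a 4-cyanophenyl group could pass that charge into its ring and on to the cyano group. The forecaster thought the ester of the other member could act only inductively through its methylene, and that the charge would stay on the nitrogen. The forecaster judged that conjugation in the aryl reactant would blunt part of that advantage without cancelling it. The forecaster concluded that the 4-cyanophenyl member should have the lower barrier, and it guessed a size for the gap.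

Energies are given in electronic energy at ωB97M-V/def2-TZVP//B3LYP-D3(BJ)/def2-SVP in the gas phase, unless something else is named, and a barrier is counted from the reactant at its lowest located minimum. On the direction of the effect, the blind forecast that the 4-cyanophenyl member would have the lower barrier holds: the barrier in electronic energy above the reactant at its lowest located minimum at ωB97M-V/def2-TZVP//B3LYP-D3(BJ)/def2-SVP in the gas phase for the 4-cyanophenyl member, 46.9 kcal/mol, is lower than that for the (methoxycarbonyl)methyl member, 50.7 kcal/mol. The blind forecast of 3.0 kcal/mol for the gap by which the 4-cyanophenyl member would lie below the other, both barriers taken in electronic energy above the reactant at its lowest located minimum at ωB97M-V/def2-TZVP//B3LYP-D3(BJ)/def2-SVP in the gas phase, came out 0.8 kcal/mol too small, which counts as a hit. With the group on N9 swapped, the barrier in electronic energy above the reactant at its lowest located minimum at ωB97M-V/def2-TZVP//B3LYP-D3(BJ)/def2-SVP in the gas phase of the 4-cyanophenyl member lies 3.8 kcal/mol below that of the (methoxycarbonyl)methyl member.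

Now the two transition states, bond by bond. N9-N8 touches the changed atom directly, and C6-N1 is the other breaking bond. How far has each come in each member? The bond orders are of Wiberg's kind, in the IAO basis, at B3LYP-D3(BJ)/def2-SVP. In the calculation, the two members are about the same in the mean share of their change in bond order that the two breaking bonds have made, the share of its change in bond order that C6-N1 has made, the share of its change in bond order that N9-N8 has made and the synchronicity, all at the transition state. As for the place on the path, the transition state is late in both members.

Then the end of the step, with dinitrogen gone: the reaction energy in electronic energy between the separate, relaxed molecules of the two sides at ωB97M-V/def2-TZVP//B3LYP-D3(BJ)/def2-SVP in the gas phase for the 4-cyanophenyl member, 21.7 kcal/mol, is lower than that for the (methoxycarbonyl)methyl member, 24.3 kcal/mol. Last check, the barriers once more: the barrier in electronic energy above the reactant at its lowest located minimum at B3LYP-D3(BJ)/def2-SVP in the gas phase for the (methoxycarbonyl)methyl member, 43.2 kcal/mol, is higher than that for the 4-cyanophenyl member, 38.4 kcal/mol.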